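How do these two molecules become one ring, and how high is the climb?

Start with what the drawing shows: `Fc1c(F)c(F)c([N:4]=[N+:3]=[N-:8])c(F)c1F.COC(=O)[C:5]#[N:7]>>COC(=O)[c:5]1[n:4](-c2c(F)c(F)c(F)c(F)c2F)[n:3][n:8][n:7]1`. N4 carries a six-membered carbon ring bearing five fluorine atoms, and N3 stands next to it in a chain of three nitrogens. N8 ends that chain and bears no group. C5 carries the ester group, and N7, triply bonded to C5, bears no group either. The step drawn here, read from left to right, is a 1,3-dipolar cycloaddition of an organic azide to a cyano group. Partner A is `[N-:8]=[N+:3]=[N:4]c1c(F)c(F)c(F)c(F)c1F`, which bears N3, N4 and N8, and partner B is `COC(=O)[C:5]#[N:7]`, which bears C5 and N7.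

Two bonds must form: N4-C5 and N8-N7. The product ring has five atoms, four nitrogens and one carbon. N3-N8 and C5-N7 are both multiple bonds in the reactants, so what becomes of them on the way? How long are the new links at the saddle point, and how far has the change gone there?

The optimised structure has 1.90 Å for N4-C5 and 2.10 Å for N8-N7 at the transition state. The bond orders are of Wiberg's kind, in the IAO basis and the charges are IAO charges, at B3LYP-D3(BJ)/def2-SVP. The two new links carry a bond order of 0.41 for N4-C5 at the transition state and a bond order of 0.36 for N8-N7, while the old multiple bonds show a bond order of 2.16 for N3-N8 and a bond order of 2.45 for C5-N7. The two forming bonds have made 30% of their change in bond order on average. Where does that place the saddle point between the two ends? The saddle point is early, and the path has a single stage.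

Which partner gives electrons? Partner A has given up 0.09 e of charge at the transition state, and partner B has taken up 0.09 e of charge at the transition state.

Now the energies. For these, the setting, unless another is named: electronic energy, ωB97M-V/def2-TZVP//B3LYP-D3(BJ)/def2-SVP, the gas phase, with a barrier measured from the complex of the two partners. Turning to the orbitals, the gap from the HOMO of partner A to the LUMO of partner B at B3LYP-D3(BJ)/def2-SVP, 4.9 eV, is smaller than the gap from the HOMO of partner B to the LUMO of partner A at B3LYP-D3(BJ)/def2-SVP, 7.1 eV. What does it cost to bend each partner into shape? The electronic distortion energy of partner A at B3LYP-D3(BJ)/def2-SVP in the gas phase, 23.5 kcal/mol, is larger than that of partner B, 9.4 kcal/mol. Against that cost stands an electronic interaction energy of -17.4 kcal/mol between the two distorted partners at the transition state at B3LYP-D3(BJ)/def2-SVP in the gas phase.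

So how high is the climb? The calculation gives a 26.3 kcal/mol barrier in electronic energy above the complex of the two partners at ωB97M-V/def2-TZVP//B3LYP-D3(BJ)/def2-SVP in the gas phase. And where does the step end? The ring closes with a reaction energy that comes to -28.5 kcal/mol in electronic energy between the minima at the two ends of the path at ωB97M-V/def2-TZVP//B3LYP-D3(BJ)/def2-SVP in the gas phase.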